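A: The forecaster could see the two drawn structures, the list of bonds that change, the method and the medium. It saw no number of any kind. The reactant is `O=C1N[CH2:1][C@H:9]([CH3:4])[O:5]1`, a five-membered ring, and the product is `O=C(N[CH2:1][CH3:4])[O+:5]=[CH-:9]`, an open chain.

B: What do the drawings alone say?

A: The methyl carbon C4 sits on C9 in the reactant and on C1 in the product. C4-C1 forms. C4-C9 breaks, and C9-C1 breaks, which opens the ring. In the product C9 keeps one hydrogen and its bond to O5, and it is drawn with a formal negative charge next to a positive O5. The three reacting carbons make a ring of three atoms at the saddle point.

B: And how did the forecaster reason toward a barrier?

A: The forecaster pictured the product carbon as carbene-like, helped only by the neighbouring oxygen. It reasoned that a plain methyl group has nothing with which to bridge. The forecaster thought the opening of the ring would pay back little against the cost of a divalent carbon. The product was therefore expected to lie high above the reactant, and the barrier was expected to be very large.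

B: And the look of the saddle point?

A: The forecaster argued that a product so high in energy should shape the transition state in its own image, so it expected a late one. The methyl group should sit bridged between the two carbons. The forecaster expected both breaking bonds to be stretched to roughly equal lengths.

B: Now the geometry.

A: In the reactant the calculation gives C4-C9 measuring 1.52 Å in the reactant as the data set optimised it and C9-C1 measuring 1.55 Å. At the saddle point it gives 2.03 Å for C4-C1 and 2.02 Å for C4-C9 and 2.37 Å for C9-C1 at the transition state, with a single imaginary frequency of 683i cm-1.

B: How do the two bonds to the methyl carbon compare there?

A: On that point, C4-C1 at the transition state, 2.03 Å, and C4-C9, 2.02 Å, are about the same.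

B: Lengths are one gauge. What about bond orders?

A: A word on terms: by bond order is meant the Wiberg bond order in the IAO basis, by charge the IAO charge, at B3LYP-D3(BJ)/def2-SVP on the data set's geometries. On how far each has come: C4-C1 has made 57% of its change in bond order at the transition state, and C4-C9 has made 55% of its change in bond order. For the ring bond, C9-C1 has made 69% of its change in bond order. As an overall figure, on average the three forming and breaking bonds stand at 61% of their change in bond order.

B: Does the oxygen take part?

A: The calculation gives a bond order of 1.22 for C9-O5. For the charge on the carbon beside it, it gives 0.10 e on C9 in the reactant as the data set optimised it and -0.11 e on C9 at the transition state.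

B: Then the energies. How are they counted?

A: The convention is this: barriers are counted from the reactant as the data set optimised it; unless something else is named they are given in enthalpy, in the gas phase, at B97-D3/def2-mSVP. The energies at B97-D3/def2-mSVP are those of the data set of Grambow, Pattanaik and Green; the set checked that the motion of the imaginary mode fits the bonds that change and reports no path followed down from the saddle point; bond orders, charges and any energy named at B3LYP-D3(BJ)/def2-SVP are ours, on the data set's geometries. The calculation gives a barrier of 127.0 kcal/mol in enthalpy at B97-D3/def2-mSVP in the gas phase (above the reactant as the data set optimised it).

B: And the product side?

A: For the step as a whole the calculation gives a reaction energy of 69.3 kcal/mol in enthalpy at B97-D3/def2-mSVP in the gas phase (between the two sides as the data set optimised them). The way back has a reverse barrier of 57.7 kcal/mol in enthalpy at B97-D3/def2-mSVP in the gas phase (above the product as the data set optimised it).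

B: Take the guesses one at a time, the barrier to begin with.

A: On the height, the blind forecast of 82.0 kcal/mol for the barrier in enthalpy at B97-D3/def2-mSVP in the gas phase (above the reactant as the data set optimised it) came out 45.0 kcal/mol too low.

B: The position of the saddle point?

A: There, the blind forecast that the transition state would be late holds: the saddle point is late.

B: The bond from the methyl carbon to its old neighbour?

A: For that length, the blind forecast of 2.10 Å for C4-C9 at the transition state came out 0.08 Å too long, which counts as a hit.

B: And the ring bond?

A: For that one, the forecast of 2.05 Å for C9-C1 came out 0.32 Å too short.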